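I start with the drawing: `C/[N+:8]([O-:9])=[CH:2]/c1cccs1.CC(=O)[C:3]#[CH:4]>>CC(=O)[C:3]1=[CH:4][O:9][N:8](C)[C@H:2]1c1cccs1`. C2 carries a thiophene ring and one hydrogen, and it is double-bonded to N8. N8 carries a methyl group and O9. N8 bears the positive formal charge and O9 the negative one. On the other molecule, C3 carries an acetyl group and C4 carries one hydrogen. C3-C4 is drawn triple on the left and double on the right. C2-C3 forms. O9-C4 forms. C2-N8 drops to a single bond. The product holds a ring of five atoms: C2, C3, C4, O9 and N8.

The step drawn here, read from left to right, is a 1,3-dipolar cycloaddition of a nitrone to an alkyne.

Now my questions. How high is the barrier of this step? What number do I get when I change the kind of energy? What number do I get when I change the level? I need a convention before I quote anything. Unless something else is named, barriers are counted from the complex of the two partners and given in electronic energy, in the gas phase, at ωB97M-V/def2-TZVP//B3LYP-D3(BJ)/def2-SVP.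

I begin with the bare electronic energy. The calculation gives a barrier that comes to 18.0 kcal/mol above the complex of the two partners, in electronic energy at ωB97M-V/def2-TZVP//B3LYP-D3(BJ)/def2-SVP in the gas phase.

Now I go through the kinds of energy, one at a time. What does zero-point energy do to this number? With it, I have a barrier that comes to 18.1 kcal/mol above the complex of the two partners, in electronic energy with zero-point energy at ωB97M-V/def2-TZVP//B3LYP-D3(BJ)/def2-SVP in the gas phase. And enthalpy? I write down a barrier that comes to 17.2 kcal/mol above the complex of the two partners, in enthalpy at ωB97M-V/def2-TZVP//B3LYP-D3(BJ)/def2-SVP in the gas phase.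

Free energy needs two further choices: a treatment of the low modes and a standard state. I take the harmonic treatment and arrive at a barrier that comes to 19.7 kcal/mol above the complex of the two partners, in free energy (harmonic, 1 atm) at ωB97M-V/def2-TZVP//B3LYP-D3(BJ)/def2-SVP in the gas phase. Switching the low modes to the treatment after Grimme brings a barrier that comes to 19.2 kcal/mol above the complex of the two partners, in free energy (low modes after Grimme, 1 atm) at ωB97M-V/def2-TZVP//B3LYP-D3(BJ)/def2-SVP in the gas phase.

The standard state of a free energy for dissolved species is the reference concentration at which each species is counted. I switch that choice now and keep the rest in place. The harmonic treatment gives a barrier that comes to 19.7 kcal/mol above the complex of the two partners, in free energy (harmonic, 1 M) at ωB97M-V/def2-TZVP//B3LYP-D3(BJ)/def2-SVP in the gas phase. The low-mode treatment gives a barrier that comes to 19.2 kcal/mol above the complex of the two partners, in free energy (low modes after Grimme, 1 M) at ωB97M-V/def2-TZVP//B3LYP-D3(BJ)/def2-SVP in the gas phase.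

Next I hold the geometries still and change only the level. One set of structures, the saddle point and the minima on both sides as optimised at B3LYP-D3(BJ)/def2-SVP, gives a barrier in electronic energy above the complex of the two partners in the gas phase of 16.6 kcal/mol at B3LYP-D3(BJ)/def2-SVP, 18.3 kcal/mol at M06-2X/6-311+G(d,p), 19.1 kcal/mol at M06-2X/def2-TZVP, 19.3 kcal/mol at ωB97X-D/6-311+G(d,p) and 18.0 kcal/mol at ωB97M-V/def2-TZVP. I want each shift against the level of the geometries themselves, so I take them in turn. With B3LYP-D3(BJ)/def2-SVP as the reference, M06-2X/6-311+G(d,p)//B3LYP-D3(BJ)/def2-SVP gives a barrier, counted from the complex of the two partners, that is 1.7 kcal/mol higher, in electronic energy in the gas phase. Next, with B3LYP-D3(BJ)/def2-SVP as the reference, M06-2X/def2-TZVP//B3LYP-D3(BJ)/def2-SVP gives a barrier, counted from the complex of the two partners, that is 2.5 kcal/mol higher, in electronic energy in the gas phase. Last, with B3LYP-D3(BJ)/def2-SVP as the reference, ωB97X-D/6-311+G(d,p)//B3LYP-D3(BJ)/def2-SVP gives a barrier, counted from the complex of the two partners, that is 2.7 kcal/mol higher, in electronic energy in the gas phase.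

Where does the step lead? The path shows a reaction energy that comes to -38.3 kcal/mol between the minima at the two ends of the path, in electronic energy at B3LYP-D3(BJ)/def2-SVP in the gas phase. The step has a reaction energy that comes to -42.4 kcal/mol between the minima at the two ends of the path, in electronic energy at ωB97M-V/def2-TZVP//B3LYP-D3(BJ)/def2-SVP in the gas phase.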